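Reactant end: `C/[N:5]=[C:9](C)/[CH:8]=[C:6](\[CH3:1])CC#N`. Reading along the chain, N5 carries a methyl group and is double-bonded to C9. C9 carries a methyl group of its own and is joined by a single bond to C8, which bears one hydrogen. C8 is double-bonded to C6. C6 carries a cyanomethyl group and the methyl carbon C1, and H1 is one of the three hydrogens on C1. At this end N5 holds only its methyl group and C9.

Both sides with labels: `C/[N:5]=[C:9](C)/[CH:8]=[C:6](/CC#N)[CH3:1]>>C[NH:5]/[C:9](C)=[CH:8]\[C:6](CC#N)=[CH2:1]`.

The step drawn here, read from left to right, is a [1,5] sigmatropic shift of hydrogen from a methyl group, cis to the imine carbon and facing the lone pair of nitrogen, to the nitrogen of a 1-azadiene, giving a dienamine.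

Comparing the two sides, H1-N5 forms and H1-C1 breaks, so H1 leaves C1 and ends on N5, with C6, C8 and C9 between them. The double bonds shift along the same chain: C1-C6 rises to a double bond, C8-C9 rises to a double bond, C6-C8 drops to a single bond, C9-N5 drops to a single bond. The cyano group is drawn alike on both sides, and so are the methyl groups on N5 and C9.

Conventions: unless something else is named, barriers are counted from the minimum at the reactant end of the path and given in electronic energy, in the gas phase, at B3LYP-D3(BJ)/def2-SVP. One more note to self: by bond order is meant the Wiberg bond order in the IAO basis, by charge the IAO charge.

Open for now: the height of the climb, the place of the transition state on the path, and how far the two bonds to H1 have come there.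

On the climb, watch H1 between C1 and N5. The point at 26% of the stretch of the path in which the bonds change has an electronic energy at B3LYP-D3(BJ)/def2-SVP in the gas phase of 16.5 kcal/mol above the minimum at the reactant end of the path, with 1.58 Å for H1-N5 (bond order 0.18), 1.16 Å for H1-C1 (0.73).

How high is the top of the climb? The calculation gives a barrier that comes to 23.0 kcal/mol above the minimum at the reactant end of the path, in electronic energy at B3LYP-D3(BJ)/def2-SVP in the gas phase. Beside it stands a barrier that comes to 27.3 kcal/mol above the minimum at the reactant end of the path, in electronic energy at ωB97M-V/def2-TZVP//B3LYP-D3(BJ)/def2-SVP in the gas phase.

Where on the path does the transition state lie? The transition state lies at 42% of the stretch of the path in which the bonds change.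

And by the bond orders, does it count as early, central or late? Early or late is judged here by the bond orders: on average the two forming and breaking bonds have come 51% of their way at the transition state (early under 40%, late over 60%), which makes it central; the place on the way, in per cent of the stretch, is a second measure. The path has a single stage.

Now H1 again, with its distance to N5 and to C1. The point at 100% of the stretch of the path in which the bonds change has an electronic energy at B3LYP-D3(BJ)/def2-SVP in the gas phase of 6.8 kcal/mol above the minimum at the reactant end of the path, with 1.02 Å for H1-N5 (bond order 0.83), 1.93 Å for H1-C1 (0.05).

From the point at 100% of that stretch the energy has 6.8 kcal/mol yet to fall to the minimum at the product end of the path. The step has a reaction energy that comes to 0.0 kcal/mol between the minima at the two ends of the path, in electronic energy at B3LYP-D3(BJ)/def2-SVP in the gas phase.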